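What has to happen for the ring on the left of `C[Si](C)(C)[C@@H:5]1[CH:4]=[N:2][CH2:3]1>>C[Si](C)(C)/[CH:5]=[CH:4]\[N:2]=[CH2:3]` to open, and how hard is that?

Begin with the drawing. A trimethylsilyl group sits on C5, and C5 is bonded to C4 and to C3. C4 carries one hydrogen and is double-bonded to N2, while C3 is a methylene carbon joined to N2 and C5. The ring in the reactant has four atoms, and the silyl group is its only substituent.

The step drawn here, read from left to right, is a four-electron ring opening of a 1-azetine.

Now compare the two sides atom by atom. C5-C3 breaks, C5-C4 rises to a double bond, N2-C3 rises to a double bond, and C4-N2 drops to a single bond. The silyl group stays on C5, so one end of the breaking bond carries it. That leaves several open questions. How long is the breaking bond at the transition state? How far have the other three bonds moved by then? Does charge collect at either end of the breaking bond? And what does the whole change cost?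

Take the length. In the calculation, the ring has a C5-C3 distance of 1.57 Å at the reactant end of the path, and the opening structure has a C5-C3 distance of 2.14 Å at the transition state.

For the progress of each bond, a definition helps. By bond order is meant the Wiberg bond order in the IAO basis, by charge the IAO charge, at B3LYP-D3(BJ)/def2-SVP. The transition state has C5-C3 with a bond order of 0.58 at the transition state. C5-C3 has made 44% of its change in bond order. On the way to the two new double bonds, the same structure shows C5-C4 with a bond order of 1.34 and N2-C3 with a bond order of 1.35, beside C4-N2 with a bond order of 1.57. The transition state is central, and the path has a single stage.

What about the charges? For the carbon carrying the silyl group, the calculation places a charge of -0.43 e on C5 at the reactant end of the path beside a charge of -0.46 e on C5 at the transition state. For the methylene carbon across the breaking bond, the computed structures have a charge of -0.12 e on C3 at the reactant end of the path beside a charge of -0.10 e on C3 at the transition state.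

That brings us to the cost. What follows is electronic energy at ωB97X-D/def2-TZVP on geometries from B3LYP-D3(BJ)/def2-SVP in the gas phase wherever nothing else is named, with each barrier counted from the minimum at the reactant end of the path. The climb to the transition state comes out as a 35.0 kcal/mol barrier in electronic energy above the minimum at the reactant end of the path at ωB97X-D/def2-TZVP//B3LYP-D3(BJ)/def2-SVP in the gas phase. And where does the step end? The open-chain product arrives with a reaction energy of -1.8 kcal/mol in electronic energy between the minima at the two ends of the path at ωB97X-D/def2-TZVP//B3LYP-D3(BJ)/def2-SVP in the gas phase.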